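`CO[C@@:11]12[CH:3]=[CH:4][C@@H:5]([O:1][C:9]1=O)[C:6](C(F)(F)F)=[CH:7]2`

The bonds at stake, C11-C9 and C5-O1, carry their atom labels in the reaction as drawn: `CO[C@@:11]12[CH:3]=[CH:4][C@@H:5]([O:1][C:9]1=O)[C:6](C(F)(F)F)=[CH:7]2>>CO[c:11]1[cH:3][cH:4][cH:5][c:6](C(F)(F)F)[cH:7]1.O=[C:9]=[O:1]`. As drawn, from left to right, this step is a retro-Diels-Alder loss of carbon dioxide from the bicyclic adduct of a 2-pyrone and an alkyne. C11-C9 and C5-O1 are the two bonds that break, and no new bond joins two atoms that stand apart in the reactant. The reactant is a bicyclic lactone. C11 and C5 are its bridgeheads, linked by three bridges: C3 and C4, joined by a double bond; C7 and C6, joined by a double bond; and the lactone bridge of C9 and O1. C11 carries a methoxy group beside its bonds to C3, C7 and C9, and C5 carries one hydrogen beside its bonds to C4, C6 and O1. C9 carries the carbonyl oxygen of the lactone, and C6 carries a trifluoromethyl group. Two molecules stand on the product side. One is carbon dioxide, made up of C9, O1 and the carbonyl oxygen, and in it O1-C9 rises to a double bond. The other is a benzene ring that carries the methoxy group on C11 and the trifluoromethyl group on C6, with C7 between these two carbons. C11-C3, C11-C7, C4-C5 and C5-C6, drawn single in the reactant, each gain double-bond character as bonds of that ring. C3-C4 and C7-C6, drawn double in the reactant, are ring bonds of the benzene on the product side. C11 and C5 each have three neighbours in the product, against four in the reactant. The comparison is of electronic energies in the gas phase; the geometries come from B3LYP-D3(BJ)/def2-SVP and stay the same at both levels; reaction energies are differences between the separate, relaxed molecules of the two sides. For this step the calculation gives a reaction energy of -52.8 kcal/mol at M06-2X/def2-TZVP and of -49.8 kcal/mol at ωB97M-V/def2-TZVP: the reaction energy shifts by +3.0 kcal/mol. Over 367 counted steps of this class, the median shift is +2.7 kcal/mol, with eight of ten between +2.4 kcal/mol and +3.2 kcal/mol; this step is among those counted and lies inside that span. With a further step of this class in hand, its reaction energy at M06-2X/def2-TZVP plus 2.7 kcal/mol stands for the one at ωB97M-V/def2-TZVP, give or take 0.5 kcal/mol, as far as that span reaches from the median; what the margin covers is the shift's spread among the counted steps, not the error of either level. For this step the rule yields -52.8 kcal/mol plus 2.7 kcal/mol, that is -50.1 kcal/mol; the value computed at ωB97M-V/def2-TZVP is -49.8 kcal/mol, 0.3 kcal/mol away, inside the margin.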